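The structures of this case, `c1coc([CH2:5][OH:8])n1.C1C[C:9](=[O:4])C1>>c1coc([CH:5]=[O:8])n1.C1C[CH:9]([OH:4])C1`, already show which groups sit at the reacting atoms. On the left, C5 bears O8, H5 and one further hydrogen, and it is attached to the ring carbon lying between the oxygen and the nitrogen of an oxazole. O8 carries H8. In the partner, C9 is the carbonyl carbon and O4 is its oxygen. The ketone `[O:4]=[C:9]1CCC1` has a ring of four carbons. As drawn, from left to right, this step is an uncatalysed transfer of two hydrogens from an alcohol to a carbonyl group. As drawn, H5-C5 and O8-H8 break, and H5-C9 and H8-O4 form.

From these structures alone, a forecaster would expect a hard step. The forecaster reasoned that no Lewis acid or base would be there to polarise the partners. It reasoned that the carbon-hydrogen bond to be broken would be strong and nonpolar. The oxazole ring was thought to withdraw density from C5 and push the barrier up. The ring ketone should help, with an unusually electrophilic C9 going from trigonal to tetrahedral. For the reaction energy, the forecaster expected the exchange of a primary alcohol and a ketone for an aldehyde and a secondary alcohol to be uphill in itself. The forecaster thought that the tetrahedral ring carbon and conjugation of the new aldehyde with the oxazole would pull this back. It concluded that the step would be close to thermoneutral and downhill.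

Unless something else is named, an energy here is an electronic energy at ωB97M-V/def2-TZVP on geometries from B3LYP-D3(BJ)/def2-SVP in the gas phase and a barrier is counted from the separated molecules. For the saddle point, the calculation places a barrier of 33.1 kcal/mol above the separated molecules, in electronic energy at ωB97M-V/def2-TZVP//B3LYP-D3(BJ)/def2-SVP in the gas phase. The blind forecast of 37.0 kcal/mol for the barrier in electronic energy above the separated molecules at ωB97M-V/def2-TZVP//B3LYP-D3(BJ)/def2-SVP in the gas phase was 3.9 kcal/mol too high.

With zero-point energy included, the same saddle point stands at a barrier of 30.8 kcal/mol above the separated molecules, in electronic energy with zero-point energy at ωB97M-V/def2-TZVP//B3LYP-D3(BJ)/def2-SVP in the gas phase. The enthalpy counterpart is a barrier of 29.8 kcal/mol above the separated molecules, in enthalpy at ωB97M-V/def2-TZVP//B3LYP-D3(BJ)/def2-SVP in the gas phase. The free energy comes out as a barrier of 44.2 kcal/mol above the separated molecules, in free energy (harmonic, 1 atm) at ωB97M-V/def2-TZVP//B3LYP-D3(BJ)/def2-SVP in the gas phase. The standard state of a free energy for dissolved species is the reference concentration, or for a gas the reference pressure, at which each species is counted. Referred to the molar state, the harmonic treatment gives a barrier of 42.3 kcal/mol above the separated molecules, in free energy (harmonic, 1 M) at ωB97M-V/def2-TZVP//B3LYP-D3(BJ)/def2-SVP in the gas phase.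

The choice of method is the next matter. On the geometries optimised at B3LYP-D3(BJ)/def2-SVP, the saddle point's and those of the minima on both sides, the barrier in electronic energy above the separated molecules in the gas phase comes to 23.5 kcal/mol at B3LYP-D3(BJ)/def2-SVP, 28.3 kcal/mol at B3LYP-D3(BJ)/def2-TZVP, 32.0 kcal/mol at M06-2X/def2-TZVP, 21.7 kcal/mol at PBE0-D3(BJ)/def2-SVP and 33.1 kcal/mol at ωB97M-V/def2-TZVP.

Continuum models of solvent come last. The barrier, counted from the separated molecules, rises by 1.2 kcal/mol on the way from the gas phase into a conductor-like polarizable continuum model of acetonitrile, at B3LYP-D3(BJ)/def2-SVP, in electronic energy. The barrier, counted from the separated molecules, rises by 1.2 kcal/mol on the way from the gas phase into the SMD (solvation model based on density) continuum model of toluene, at B3LYP-D3(BJ)/def2-SVP, in electronic energy.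

The step leads to a reaction energy of 10.0 kcal/mol between the minima at the two ends of the path, in electronic energy at ωB97M-V/def2-TZVP//B3LYP-D3(BJ)/def2-SVP in the gas phase. The blind forecast of -2.0 kcal/mol for the reaction energy in electronic energy between the separate, relaxed molecules of the two sides at ωB97M-V/def2-TZVP//B3LYP-D3(BJ)/def2-SVP in the gas phase was 9.6 kcal/mol too low.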